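`C/[N:7]=[C:4](\CC#N)[O:2][c:6]1ccccc1>>C[N:7]([C:4](CC#N)=[O:2])[c:6]1ccccc1`

`C/[N:7]=[C:4](\c1ccc(C#N)cc1)[O:2][c:6]1ccccc1>>C[N:7]([C:4](c1ccc(C#N)cc1)=[O:2])[c:6]1ccccc1`

Taken from left to right as drawn, each of the two reactions is a Chapman rearrangement.

The one change between the two structures is the group on C4: the cyanomethyl member has a cyanomethyl group there, and the 4-cyanophenyl member has a 4-cyanophenyl group. On the left-hand side of each reaction stands one molecule with its phenyl ring on oxygen: ring carbon C6 is bonded to O2, O2 to C4, and C4 carries a double bond to N7, which bears a methyl group. On the right-hand side stands one molecule again, an amide with that phenyl ring on nitrogen. The right-hand side has a new bond, C6-N7, and the C6-O2 bond is lost. O2-C4 rises to a double bond, and C4-N7 drops to a single bond. On both sides of each reaction the changed group stands directly on C4, one of the atoms whose bonds change. The atom that ties it to C4 is a methylene carbon in the cyanomethyl member and a ring carbon in the 4-cyanophenyl member. In the 4-cyanophenyl member this ring is a second one, apart from the phenyl ring that holds C6. The cyano group stands on that methylene carbon in the cyanomethyl member, and on the ring carbon opposite the point of attachment in the 4-cyanophenyl member.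

Either member's reaction energy is a difference between the reactant and the product, each at its lowest located minimum: right-hand side less left-hand side; lower means further towards the negative; at 1.0 kcal/mol or less apart, two reaction energies are too close to call; what is compared throughout is the reaction energy at B3LYP-D3(BJ)/def2-SVP in the gas phase; structures are not part of the comparison: reactants and products are those of B3LYP-D3(BJ)/def2-SVP, and so are the harmonic frequencies; in the free energies the temperature is 298.15 K and each molecule is an ideal gas at 1 atm. In electronic energy, -23.1 kcal/mol is computed as the reaction energy of the cyanomethyl member, -22.6 kcal/mol as that of the 4-cyanophenyl member, 0.5 kcal/mol from each other: no lower member is named. Taken in free energy, the reaction energy is -21.2 kcal/mol in the cyanomethyl member's case and -22.3 kcal/mol in the 4-cyanophenyl member's, so that the 4-cyanophenyl member lies 1.1 kcal/mol lower. The difference, the 4-cyanophenyl member's reaction energy less the cyanomethyl member's, is itself a reaction energy: that of a formal exchange, the 4-cyanophenyl member's reaction run forwards and the cyanomethyl member's run backwards. The shifts from electronic energy to free energy are +1.9 kcal/mol (the cyanomethyl member) and +0.3 kcal/mol (the 4-cyanophenyl member): the difference goes from +0.5 kcal/mol to -1.1 kcal/mol, a change of 1.6 kcal/mol. For 178 counted pairs from 132 reactions of the class, by size, reaction energies shift by 1.0 kcal/mol in the median and differences change by 0.5 kcal/mol; eight in ten differences change by no more than 0.9 kcal/mol; 67 pairs can be ranked in electronic energy, and in free energy the ranking is unchanged in 55, reversed in none and lost, as too close, in 12; this pair is one of the pairs counted for the class. If a further pair from the class is to be judged, carry the difference in electronic energy over unchanged; eight times out of ten the difference in free energy lies within 0.9 kcal/mol of that; the lower member stays the lower in 55 of 67 pairs that can be ranked; a difference changes by 0.5 kcal/mol in the median, a reaction energy on its own shifts by 1.0 kcal/mol: at least twice as much; the counts compare one setting with the other and give no verdict on the harmonic treatment. This pair's own difference changes by 1.6 kcal/mol between the two settings, outside the rule's 0.9 kcal/mol; in electronic energy no lower member can be named, while in free energy the 4-cyanophenyl member lies lower.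

How often such an estimate holds was counted on some computed cases of the class; for further cases it may hold less often.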